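The diazo compound `C[C:3](C)=[N+:4]=[N-:1]` carries two methyl groups on C3, which is bonded to the central nitrogen N4, and N4 is bonded to the terminal nitrogen N1. As drawn, N4 has a formal positive charge and N1 a formal negative charge. C3 bears no hydrogen. In the alkyne `Clc1ccccc1C[C:8]#[CH:5]`, the terminal carbon C5 bears a hydrogen, and the inner carbon C8 bears a methylene group. That methylene group joins C8 to a benzene ring, and the ring has a chlorine on the carbon next to the point of attachment. The whole step is drawn as `C[C:3](C)=[N+:4]=[N-:1].Clc1ccccc1C[C:8]#[CH:5]>>C[C:3]1(C)[N:4]=[N:1][C:8](Cc2ccccc2Cl)=[CH:5]1`.

The step drawn here, read from left to right, is a 1,3-dipolar cycloaddition of a diazo compound to an alkyne.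

The bonds that form are C3-C5 and N1-C8, and the new ring holds five atoms: C3, N4, N1, C8 and C5. The drawing fixes the pairing: C8, with its methylene group, ends up bonded to N1, and C5, with its hydrogen, ends up bonded to C3, with its two methyl groups. In the ring, C3-N4 drops to a single bond, and C5-C8 stands as a double bond.

The drawn structures stop there; the path has to come from the calculation. Unless something else is named, an energy here is an electronic energy at B3LYP-D3(BJ)/def2-SVP in the gas phase and a barrier is counted from the complex of the two partners. Charges are IAO charges and bond orders are Wiberg bond orders in the IAO basis.

Look at C3 and C5, and at N1 and C8. 25% into the stretch of the path in which the bonds change, the electronic energy at B3LYP-D3(BJ)/def2-SVP in the gas phase stands at 16.0 kcal/mol above the complex of the two partners; C3-C5 is 2.29 Å long (bond order 0.23), N1-C8 is 2.42 Å long (0.18).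

Where does the transition state lie? 29% of the stretch of the path in which the bonds change lies before the transition state.

How high is it? The calculation gives a barrier of 16.3 kcal/mol at B3LYP-D3(BJ)/def2-SVP in the gas phase, in electronic energy, above the complex of the two partners. Right beside that value stands a barrier of 17.5 kcal/mol at ωB97M-V/def2-TZVP//B3LYP-D3(BJ)/def2-SVP in the gas phase, in electronic energy, above the complex of the two partners.

How far have the forming bonds changed at the transition state? At the transition state the two forming bonds stand, on average, at 24% of their change in bond order; under 40% counts as early and over 60% as late, so it is early; the per cent of the stretch measures something else, the place on the way. The path has a single stage.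

Past that point, the bonds to read are again C3-C5 and N1-C8. 75% into the stretch of the path in which the bonds change, the electronic energy at B3LYP-D3(BJ)/def2-SVP in the gas phase stands at 18.9 kcal/mol below the complex of the two partners; C3-C5 is 1.70 Å long (bond order 0.89), N1-C8 is 1.89 Å long (0.75).

At 75% of that stretch the path is not yet at its end: the energy there lies 32.2 kcal/mol above the minimum at the product end of the path. The step has a reaction energy of -51.1 kcal/mol at B3LYP-D3(BJ)/def2-SVP in the gas phase, in electronic energy, between the minima at the two ends of the path.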